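The forecaster's first thought on seeing `n1c(O)c2c(nc1N)[nH]cc2C[N:4](CCC[CH2:8][Br:3])[C@H]1[C@H](O)[C@H](O)C=C1>>n1c(O)c2c(nc1N)[nH]cc2C[N+:4]1([C@H]2[C@@H]([C@@H](C=C2)O)O)[CH2:8]CCC1.[Br-:3]` was that the lone pair of N4 would attack C8 from the rear and expel bromide. This is a cyclisation in which an amine displaces bromide from its own chain. The reactant is neutral, and the drawn products are a cation with a new five-membered ring and a separate bromide anion.

What would such a separation of charge cost in the gas phase? The forecaster reasoned that nothing there would ease the developing charges. It expected only the attraction within the ion pair to pay for them. The forecaster judged that the transition state should be late and strongly polar. It expected the carbon-bromine bond to be well stretched and the new nitrogen-carbon bond to be fairly short.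

What might help? The forecaster argued that a closure within one molecule should be cheap and that bromide should be a good leaving group. The hydroxyl groups on the cyclopentene ring should reach the departing bromide and stabilise it, and that help should lower the barrier noticeably. The forecaster assumed that some of this benefit would be lost if the reactant had internal contacts to rearrange. It concluded that these aids would bring the barrier below those of comparable charge-separating reactions between two molecules.

What must be known about any number is where it comes from, and counting starts at the starting minimum, with gas-phase free energy (298 K and 1 atm, low modes after Grimme). The source of geometries and energies is a neural network potential, OrbMol v2.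

How high is the step? The calculation arrives at a barrier that comes to 24.3 kcal/mol. The blind forecast of 23.0 kcal/mol for the barrier lies 1.3 kcal/mol under the calculated value. And the products against the reactant? Next comes a reaction energy that comes to 5.1 kcal/mol between the minima at either end, the products staying together as an ion pair. The path started from a single starting conformer.

A scale is needed for the two changing bonds: the Wiberg bond orders are those of GFN2-xTB. The calculation sets a bond order of 0.55 for C8-Br3 at the saddle point beside a bond order of 0.32 for N4-C8. By these bond orders, the transition state lies earlier than the late one the forecaster expected.

What do the distances say? The carbon-bromine bond appears as C8-Br3 at 1.96 Å in the path's first minimum and C8-Br3 at 2.50 Å in the transition state. The forecast of 2.60 Å for C8-Br3 is 0.10 Å longer than the calculated value. The nitrogen-carbon bond appears as N4-C8 at 1.53 Å at the path's end and N4-C8 at 2.06 Å at the saddle. The guess of 2.08 Å for N4-C8 is 0.02 Å longer than the calculated value. The potential imitates ωB97M-V with def2-TZVPD. The uphill reaction energy belongs to the gas phase. A polar solvent stabilises the ammonium and bromide ions, and there such a ring closure runs downhill.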